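Bonds to make and break, labels straight off the drawing: `C/[N:5]=[C:6](\c1ccc(C#N)cc1)[N:8]=[N+:1]=[N-:2]>>C[n:5]1[c:6](-c2ccc(C#N)cc2)[n:8][n:1][n:2]1`. The step drawn here, read from left to right, is an azide-tetrazole ring closure. N5-N2 is the one new bond on the product side, and no bond is gone outright. Left side, the reactant: its one ring is the phenyl ring, which carries a cyano group para to C6. C6 is the hub here, with a double bond to N5, a bond to that phenyl ring and a bond to N8. N5 carries a methyl group. N8 starts the azide, a run of N8, N1 and N2 drawn with double bonds, a formal plus on N1 and a formal minus on N2. N2 is the chain end and has N1 as its one partner. Right side, the product: a tetrazole, a five-membered ring of N5, C6, N8, N1 and N2, four nitrogens and one carbon, with no formal charge on N1 or N2. The methyl group stands on ring atom N5, the cyano-bearing phenyl ring on ring atom C6, and N8, N1 and N2 carry no substituent. With the ring written in alternating bonds, N5-C6 and N8-N1 each drop to a single bond and C6-N8 rises to a double bond. Electronic energies in the gas phase are used throughout; one set of geometries, optimised at B3LYP-D3(BJ)/def2-SVP, serves both levels; reaction energies are differences between the reactant and the product, each at its lowest located minimum. This step's reaction energy reads -17.7 kcal/mol at B3LYP-D3(BJ)/def2-SVP and -22.9 kcal/mol at ωB97M-V/def2-TZVP; the shift is -5.2 kcal/mol. For this class (401 counted steps), the shift has its median at -5.7 kcal/mol; -6.2 kcal/mol to -5.1 kcal/mol holds eight of ten; this step, one of those counted, lies inside that span. For a further step in this class, its reaction energy at B3LYP-D3(BJ)/def2-SVP less 5.7 kcal/mol stands for the one at ωB97M-V/def2-TZVP, with a margin of 0.6 kcal/mol, as far as that span reaches from the median; such a margin covers the move from one level to the other and says nothing of the error left at the second. For this step the rule yields -17.7 kcal/mol less 5.7 kcal/mol, that is -23.4 kcal/mol; the calculation at ωB97M-V/def2-TZVP has -22.9 kcal/mol, a gap of 0.5 kcal/mol, inside the margin.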